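A: Here is the step as drawn: `c1c(/[CH:3]=[CH:5]/[C:8](=O)c2sccc2)c(-c2ccc(cc2)F)nn1-c1ccccc1.C(C[S-:4])O>>c1(-c2nn(cc2[C@@H:3]([S:4]CCO)/[CH:5]=[C:8](/[O-])c2cccs2)-c2ccccc2)ccc(cc1)F`. Look at C3: it carries one hydrogen and a five-membered ring with two adjacent nitrogens. That ring bears a phenyl group on one nitrogen and a fluorophenyl group on the carbon next to the point of attachment.

B: And the other carbon of the double bond?

A: C5 carries one hydrogen and sits next to C8, the carbonyl carbon, which also bears a thiophene ring.

B: The sulfur?

A: S4 carries the formal negative charge and stands on a two-carbon chain capped by a hydroxyl group.

B: What must change between the two drawings?

A: C3-S4 forms. C5-C3 drops to a single bond. C8-C5 turns into a double bond, and the double bond from C8 to its oxygen drops to a single bond. The formal negative charge sits on S4 in the reactant and on the oxygen of C8 in the product. In the product C3 bears four different groups: hydrogen, S4, the nitrogen ring and C5. This is a conjugate addition of a thiolate to an unsaturated carbonyl compound.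

B: Does any group leave?

A: None; both partners stay in the one product.

B: Then the questions are these. How long is the new bond at the transition state, how far have C5-C3 and C8-C5 changed there, and which partner gives electrons?

A: The optimised structures have C3-S4 measuring 2.36 Å at the transition state, beside C3-S4 at 1.92 Å in the path's last minimum.

B: And the bond orders?

A: A convention: GFN2-xTB supplied charges and Wiberg bond orders. The calculation shows C3-S4 with a bond order of 0.40 at the saddle, C5-C3 with a bond order of 1.43 and C8-C5 with a bond order of 1.24.

B: Which partner gives electrons?

A: The hydroxyethanethiolate has given up electron density at the saddle point, and the substrate has taken up electron density at the saddle point.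

B: How high is the barrier?

A: Both geometries and energies stem from OrbMol v2 (a neural network potential). The potential aims to copy ωB97M-V/def2-TZVPD. Geometries and energies both include a correction from a small network taught on similar steps at the potential's target DFT level. One note: counting starts at the complex of both partners, in gas-phase electronic energy. This step has a barrier of 6.7 kcal/mol. Only one starting arrangement and conformer of the partners was followed.

B: And where does the step come out in energy?

A: This step carries an energy change of 3.9 kcal/mol between the two end minima. A hydrogen bond that is not drawn joins a hydroxyl hydrogen to S4 at all three points. In one direction, forward or back, the barrier is near the error of the method. The saddle point lies below the separated partners.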